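Which bonds does the step `CCC(=O)[N-:5][N+:3](C)=[CH2:8].CC[C:4]#[CH:7]>>CCC(=O)[N:5]1[N:3](C)[CH2:8][CH:7]=[C:4]1CC` make, and where does it stand in its class? In `CCC(=O)[N-:5][N+:3](C)=[CH2:8]`, N5 carries a formal negative charge and a propanoyl group, whose carbonyl carbon is bonded directly to it. N3, next to N5, carries a formal positive charge and a methyl group, and it is double-bonded to C8, a methylene end with two hydrogens. In `CC[C:4]#[CH:7]`, a terminal alkyne, C7 carries one hydrogen and C4 carries an ethyl group, and a triple bond joins these two carbons. As drawn, from left to right, this step is a 1,3-dipolar cycloaddition of an azomethine imine to an alkyne. On the product side stands `CCC(=O)[N:5]1[N:3](C)[CH2:8][CH:7]=[C:4]1CC`, an uncharged molecule. Its ring has five atoms, two of them nitrogen and three of them carbon. Two bonds are new: C8-C7 forms between the methylene end and the alkyne carbon bearing hydrogen, and N5-C4 forms between the nitrogen bearing the propanoyl group and the alkyne carbon bearing the ethyl group. C8-N3 drops to a single bond, and the formal charges on N3 and N5 are gone. C7-C4, triple in the alkyne, is a double bond in the ring. One set of geometries, optimised at B3LYP-D3(BJ)/def2-SVP, serves both levels; reaction energies are differences between the separate, relaxed molecules of the two sides; electronic energies in the gas phase are used throughout. This step's reaction energy reads -65.5 kcal/mol at B3LYP-D3(BJ)/def2-SVP and -64.2 kcal/mol at ωB97M-V/def2-TZVP; that is a shift of +1.3 kcal/mol. In this class, with 448 steps counted, the same change of level shifts the reaction energy by +1.9 kcal/mol in the median, by +0.8 kcal/mol to +3.0 kcal/mol in eight of ten; this step, one of those counted, lies inside that span. As to a further step of the class, the class's rule gives that step's reaction energy at ωB97M-V/def2-TZVP as the one at B3LYP-D3(BJ)/def2-SVP plus 1.9 kcal/mol, usually to within 1.1 kcal/mol, as far as that span reaches from the median; it is the shift's spread that the margin measures: how near either level comes to the true value is another matter; a margin of more than half the median (1.1 kcal/mol on 1.9 kcal/mol) leaves the sign of the shift settled in eight cases of ten and its size open between +0.8 kcal/mol and +3.0 kcal/mol: what carries over is which way, not how far. Worked on this step, -65.5 kcal/mol plus 1.9 kcal/mol makes -63.6 kcal/mol, where ωB97M-V/def2-TZVP gives -64.2 kcal/mol; the two values lie 0.6 kcal/mol apart, inside the margin; if the 1.9 kcal/mol is left out, the gap comes to 1.3 kcal/mol.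

How often such an estimate holds was counted on some computed cases of the class; for further cases it may hold less often.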